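The case opens at the reactant end of the path, where no bond has started to change. The molecule there is `CO/[CH:5]=[CH:9]/[CH2:4][SiH:2](C)C`. Its silicon atom, Si2, carries one hydrogen and two methyl groups, and its fourth bond runs to the methylene carbon C4. C4 is joined to C9, and C9 is joined by a double bond to C5, which bears the methoxy group.

The structure at the other end of the path is `CO[C@@H:5]([CH:9]=[CH2:4])[SiH:2](C)C`. There Si2 keeps its hydrogen and its two methyl groups, and its fourth bond runs to C5, the carbon that bears the methoxy group and is a stereocentre as drawn. C9 stands between C5 and the terminal methylene carbon C4, and the double bond now joins C9 to C4.

The step drawn here, read from left to right, is a 1,3-silyl shift of an allylsilane.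

Reading the two drawings against each other, Si2-C5 forms and Si2-C4 breaks. C4-C9 rises to a double bond, and C9-C5 drops to a single bond. The methoxy group, the two methyl groups and the hydrogen on silicon stand on the same atoms at both ends. The silicon atom changes its carbon partner across the three carbons C4, C9 and C5, and C9 keeps both of its carbon neighbours.

The drawings give the bonds that change; the energy of the move and the place of its highest point come from the calculation. Unless something else is named, an energy here is an electronic energy at B3LYP-D3(BJ)/def2-SVP in the gas phase, and a barrier is counted from the minimum at the reactant end of the path. Charges are IAO charges and bond orders are Wiberg bond orders in the IAO basis.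

The two bonds at Si2 are the ones to read along the path, Si2-C5 and Si2-C4. 3% into the stretch of the path in which the bonds change, the electronic energy at B3LYP-D3(BJ)/def2-SVP in the gas phase stands at 30.9 kcal/mol above the minimum at the reactant end of the path; Si2-C5 is 2.77 Å long (bond order 0.03), Si2-C4 is 1.93 Å long (0.78). The path has a single stage.

Where does the transition state lie? The transition state comes at 52% of the stretch of the path in which the bonds change. Judged by how far the bond changes have come, the transition state is central.

How high is the barrier to this move? The calculation gives a barrier in electronic energy above the minimum at the reactant end of the path at B3LYP-D3(BJ)/def2-SVP in the gas phase that comes to 57.0 kcal/mol. Beside it stands a barrier in electronic energy above the minimum at the reactant end of the path at ωB97M-V/def2-TZVP//B3LYP-D3(BJ)/def2-SVP in the gas phase that comes to 55.1 kcal/mol.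

Back at Si2, the bonds to C5 and C4 can now be read at the saddle point itself. 52% into the stretch of the path in which the bonds change, the electronic energy at B3LYP-D3(BJ)/def2-SVP in the gas phase stands at 57.0 kcal/mol above the minimum at the reactant end of the path; Si2-C5 is 2.32 Å long (bond order 0.27), Si2-C4 is 2.40 Å long (0.20). At 52% of that stretch the path is not yet at its end: the energy there lies 44.9 kcal/mol above the minimum at the product end of the path. The step comes with a 12.1 kcal/mol reaction energy in electronic energy between the minima at the two ends of the path at B3LYP-D3(BJ)/def2-SVP in the gas phase.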